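What do the drawn structures say before any number is asked for? The reactant `Cl[C:2]([CH2:7][CH2:6][CH:8]=[CH2:1])=[CH2:5]` is a chain of six carbon atoms with a double bond at each end. C2 carries the chlorine and is doubly bonded to the methylene C5. C2 is also joined to the methylene C7. C7 is joined to the methylene C6, and that to C8, which is doubly bonded to the terminal methylene C1. The chlorine therefore sits on an atom that takes part in no new and no lost single bond. The product `Cl[C:2](=[CH2:7])[CH2:5][CH2:1][CH:8]=[CH2:6]` has the same connectivity with the roles of the atoms exchanged. C1-C5 forms. C6-C7 breaks. C8-C6 rises to a double bond and so does C7-C2. C1-C8 drops to a single bond and so does C2-C5. The six reacting atoms make a ring of six atoms at the transition state, and its shape is boat.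

What would one expect from this alone? The forecaster reasoned that reactant and product are the same compound, so the reaction should be thermoneutral. It reasoned that the transition state should therefore stand in the middle of the path. The forecaster thought that the chlorine on the middle atom of one three-carbon fragment would disturb the ring of reacting atoms only slightly. It expected a barrier close to that of the unsubstituted diene in its boat form, with a small addition that the chlorine might bring. The forecaster held that making and breaking should go hand in hand, and that the path should be one smooth passage over one saddle.

To test any of this, conventions have to be fixed. For the energies, the level is B3LYP-D3(BJ)/def2-SVP in the gas phase and the energies are given in electronic energy, unless something else is named; a barrier is counted from the minimum at the reactant end of the path. For the bonds, the bond orders are of Wiberg's kind, in the IAO basis.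

Where do the two single bonds stand on the way up? The calculation gives a point on the reactant side: at 23% of the stretch of the path in which the bonds change the electronic energy at B3LYP-D3(BJ)/def2-SVP in the gas phase is 28.0 kcal/mol above the minimum at the reactant end of the path, with C1-C5 at 2.41 Å (bond order 0.13), C6-C7 at 1.84 Å (0.80).

Where does the summit lie? The calculation finds that the transition state comes at 50% of the stretch of the path in which the bonds change. On that question, the blind forecast that the transition state would be central holds: judged by how far the bond changes have come, the transition state is central.

How high is it? The calculation gives a barrier of 38.2 kcal/mol in electronic energy above the minimum at the reactant end of the path at B3LYP-D3(BJ)/def2-SVP in the gas phase. A second level on the same geometry gives a barrier of 43.9 kcal/mol in electronic energy above the minimum at the reactant end of the path at ωB97M-V/def2-TZVP//B3LYP-D3(BJ)/def2-SVP in the gas phase. On the height, the blind forecast of 35.0 kcal/mol for the barrier in electronic energy above the minimum at the reactant end of the path at B3LYP-D3(BJ)/def2-SVP in the gas phase came out 3.2 kcal/mol too low.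

What remains to look at beyond the summit is the same pair of bonds on the product side: at 77% of the stretch of the path in which the bonds change the electronic energy at B3LYP-D3(BJ)/def2-SVP in the gas phase is 28.0 kcal/mol above the minimum at the reactant end of the path, with C1-C5 at 1.84 Å (bond order 0.80), C6-C7 at 2.41 Å (0.13).

Does one of the two bonds move on its own? The midpoints of change are what has to be known here. The calculation finds that C6-C7 reaches half of its change at 47% of the stretch of the path in which the bonds change, and that C1-C5 reaches half of its change at 53% of that stretch. On the sequence, the blind forecast that the two bonds would change together along the path has the numbers leaning against it: they put C6-C7 ahead, though not by enough on every measure for a firm call.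

And how many passages does the path have? On this, the forecast that the path would run in one stage holds: along the path the bonds change in one stage.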